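`C[C@H:6]1[CH:5]=[C:1](C=O)[CH2:2][C:9]1=[O:4]>>C/[CH:6]=[CH:5]/[C:1](C=O)=[CH2:2].[C-:9]#[O+:4]`

`C[C@H:6]1[CH:5]=[C:1](C2CCC2)[CH2:2][C:9]1=[O:4]>>C/[CH:6]=[CH:5]/[C:1](C1CCC1)=[CH2:2].[C-:9]#[O+:4]`

Read from left to right, both reactions drawn here are of one class: each is a cheletropic loss of carbon monoxide from a cyclic ketone to a diene.

One group is the single change between the two structures: the formyl member carries a formyl group on C1, and the cyclobutyl member carries a cyclobutyl ring on that carbon. Each molecule is a ketone with a five-membered ring that also holds one carbon-carbon double bond. C9 is the carbonyl carbon and bears O4. From C9 the ring runs through the methylene carbon C2 to C1, across the double bond to C5, on to C6, which bears a methyl group, and back to C9. In both members, C6-C9 and C2-C9 break in the same step, and no new bond forms between separate atoms. C5-C1 drops to a single bond, while C6-C5 and C1-C2 each rise to a double bond and C9-O4 rises to a triple bond. The changed group sits on C1, which is bonded to C2, one of the two carbons that loses its bond to C9. C1 itself has neither of the breaking bonds. The products are carbon monoxide, made of C9 and O4, and an open-chain diene in which the formyl group or the cyclobutyl ring stays on C1.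

No structure is optimised anew for either level: the geometries are those of B3LYP-D3(BJ)/def2-SVP; both members' barriers are counted from the reactant at its lowest located minimum; the numbers compared are electronic energies in the gas phase; gaps of 1.0 kcal/mol or less are left uncalled.

The formyl member's barrier stands at 49.8 kcal/mol and the cyclobutyl member's at 53.5 kcal/mol at B3LYP/def2-SVP: the formyl member has the lower barrier, by 3.7 kcal/mol.

At B3LYP-D3(BJ)/def2-SVP one finds a barrier of 49.6 kcal/mol for the formyl member and of 52.5 kcal/mol for the cyclobutyl member; between the two lies a gap of 2.9 kcal/mol, the formyl member being the lower.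

With the change of level the formyl member's barrier moves by -0.2 kcal/mol and the cyclobutyl member's by -1.0 kcal/mol; the gap between the two, counted as the cyclobutyl member's barrier less the formyl member's, changes from +3.7 kcal/mol to +2.9 kcal/mol, by 0.8 kcal/mol.

Among 320 counted pairs that 264 reactions of the class form, the sizes of the moves have these medians: 1.0 kcal/mol for a barrier, 0.3 kcal/mol for a gap; for eight of ten gaps the move is 0.6 kcal/mol or less; 129 of the pairs have a gap that is called at B3LYP/def2-SVP: at B3LYP-D3(BJ)/def2-SVP the order is kept in 110 of these, turned round in none and too close to call in 19; the class's count takes in this pair too.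

When a further pair of the class is taken up, the gap at B3LYP-D3(BJ)/def2-SVP is usually found within 0.6 kcal/mol of the gap at B3LYP/def2-SVP; a single barrier is another matter: its median move, 1.0 kcal/mol, is at least twice the gap's, 0.3 kcal/mol; these numbers are on the change of level alone, not on how true either level is.

This pair's gap moves by 0.8 kcal/mol, beyond the allowance of 0.6 kcal/mol; the formyl member has the lower barrier at B3LYP/def2-SVP and at B3LYP-D3(BJ)/def2-SVP alike: the order holds.

How often such an estimate holds was counted on some computed cases of the class; for further cases it may hold less often.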